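Notes to self. Start with what hangs on the reacting atoms in `C[C@H]1[C@H](C(F)(F)F)[C@@H:8]2[CH:4]=[CH:2][C@H:9]1[C:5](=O)[O:7]2`. C8 carries O7, and its neighbours are C4 and the carbon bearing the trifluoromethyl group. C9 carries the carbonyl carbon C5, and its neighbours are C2 and the carbon bearing the methyl group. C5 and O7 are joined, so a two-atom bridge spans C9 and C8. A double bond joins C4 and C2 on the other side of the bicycle.

The whole step as drawn: `C[C@H]1[C@H](C(F)(F)F)[C@@H:8]2[CH:4]=[CH:2][C@H:9]1[C:5](=O)[O:7]2>>O=[C:5]=[O:7].C[C@H]1[C@H](C(F)(F)F)[CH:8]=[CH:4][CH:2]=[CH:9]1`.

The step drawn here, read from left to right, is a retro-Diels-Alder loss of carbon dioxide from the bicyclic adduct of a 2-pyrone and an alkene.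

C9-C5 and C8-O7 break. O7-C5 rises to a double bond, C4-C8 and C9-C2 each rise to a double bond, and C2-C4 drops to a single bond.

The forecaster reasoned that one pericyclic event would carry all of this, with a single transition state and no intermediate. It reasoned that C8-O7 should be the weaker, polar bond and that C8, next to the double bond, could delocalize positive character. The forecaster expected C8-O7 to break first and C9-C5 to lag in the same stage. The forecaster reasoned that the carbons bearing the methyl and trifluoromethyl groups would stay saturated, so nothing should lower the barrier sharply. A transition state roughly midway was expected, with both bonds stretched but unequally.

Now the path. The setting, unless another is named: electronic energy, B3LYP-D3(BJ)/def2-SVP, the gas phase, with a barrier measured from the minimum at the reactant end of the path. The bond orders are of Wiberg's kind, in the IAO basis.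

Look at C9-C5 and C8-O7 near the start of the stretch: the point at 2% of the stretch of the path in which the bonds change has an electronic energy at B3LYP-D3(BJ)/def2-SVP in the gas phase of 9.6 kcal/mol above the minimum at the reactant end of the path, with 1.53 Å for C9-C5 (bond order 0.92), 1.63 Å for C8-O7 (0.82).

How high is the climb? The calculation gives a barrier of 39.1 kcal/mol in electronic energy above the minimum at the reactant end of the path at ωB97M-V/def2-TZVP//B3LYP-D3(BJ)/def2-SVP in the gas phase. For the path itself it has a barrier of 32.5 kcal/mol in electronic energy above the minimum at the reactant end of the path at B3LYP-D3(BJ)/def2-SVP in the gas phase. The blind forecast of 30.0 kcal/mol for the barrier in electronic energy above the minimum at the reactant end of the path at B3LYP-D3(BJ)/def2-SVP in the gas phase came out 2.5 kcal/mol too low.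

Where does the transition state lie? The transition state is reached at 51% of the stretch of the path in which the bonds change. The blind forecast that the transition state would be central holds: early or late is judged here by the bond orders: on average the two breaking bonds have come 53% of their way at the transition state (early under 40%, late over 60%), which makes it central; the place on the way, in per cent of the stretch, is a second measure.

Do C8-O7 and C9-C5 change together or one after the other? The blind forecast that C8-O7 would change before C9-C5 along the path holds: along the path C8-O7 changes before C9-C5. C8-O7 reaches half of its change at 38% of the stretch of the path in which the bonds change; C9-C5 reaches half of its change at 59% of that stretch. As for the shape of the profile, the blind forecast that the path would run in one stage holds: the path has a single stage.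

Now C9-C5 and C8-O7 once more: the point at 100% of the stretch of the path in which the bonds change has an electronic energy at B3LYP-D3(BJ)/def2-SVP in the gas phase of 11.2 kcal/mol above the minimum at the reactant end of the path, with 2.40 Å for C9-C5 (bond order 0.08), 2.50 Å for C8-O7 (0.02).

The path goes on beyond the point at 100% of that stretch: the energy there is still 19.0 kcal/mol above the minimum at the product end of the path. The step comes out with a -7.8 kcal/mol reaction energy in electronic energy between the minima at the two ends of the path at B3LYP-D3(BJ)/def2-SVP in the gas phase.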